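Two bonds have to break in `C[C:8]1(C)[C:7](c2cccc(Cl)c2)=[CH:3][CH2:2][S:9]1(=O)=O>>C[C:8](C)=[C:7](c1cccc(Cl)c1)[CH:3]=[CH2:2].O=[S:9]=O`: C8-S9 and C2-S9. No new bond joins two atoms that were apart on the left. S9 leaves with both its oxygens, and the five-membered ring opens. C8 carries the two methyl groups, C7 carries the chlorophenyl group, and C2 is the methylene end of the ring. The double bonds change places as well: C7-C3 drops to a single bond, C8-C7 rises to a double bond, and C3-C2 rises to a double bond.

The step drawn here, read from left to right, is a cheletropic loss of sulfur dioxide from a 3-sulfolene to a diene.

Where does the geometry of this step come from? The saddle point and the minima on both sides were optimised at B3LYP-D3(BJ)/def2-SVP. Two further levels then enter as single points on those geometries. Two questions are open. What does each of these two levels do to the barrier of this step, and how high does the barrier stand at each level?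

Unless the sentence names something else, read every energy as electronic energy at B3LYP-D3(BJ)/def2-SVP in the gas phase and every barrier as measured from the reactant at its lowest located minimum. Start with the first of the two single-point levels: in electronic energy in the gas phase, the change from B3LYP-D3(BJ)/def2-SVP to M06-2X/6-311+G(d,p)//B3LYP-D3(BJ)/def2-SVP raises the barrier, counted from the reactant at its lowest located minimum, by 8.0 kcal/mol. Then the second: in electronic energy in the gas phase, the change from B3LYP-D3(BJ)/def2-SVP to PBE0-D3(BJ)/def2-SVP//B3LYP-D3(BJ)/def2-SVP raises the barrier, counted from the reactant at its lowest located minimum, by 7.5 kcal/mol.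

How high is the barrier itself, with the geometry's own level at the head of the same sequence? For the step from `CC1(C)C(c2cccc(Cl)c2)=CCS1(=O)=O` to `C=CC(=C(C)C)c1cccc(Cl)c1` and `O=S=O`, on the geometries optimised at B3LYP-D3(BJ)/def2-SVP, the saddle point's and those of the minima on both sides, the barrier in electronic energy above the reactant at its lowest located minimum in the gas phase comes to 21.8 kcal/mol at B3LYP-D3(BJ)/def2-SVP, 29.8 kcal/mol at M06-2X/6-311+G(d,p) and 29.3 kcal/mol at PBE0-D3(BJ)/def2-SVP.

What remains is the energy of the diene and sulfur dioxide set against the ring, taken level by level in the same sequence. The geometry's own level yields a reaction energy of 12.0 kcal/mol at B3LYP-D3(BJ)/def2-SVP in the gas phase, in electronic energy, between the separate, relaxed molecules of the two sides. Next comes a reaction energy of 16.5 kcal/mol at M06-2X/6-311+G(d,p)//B3LYP-D3(BJ)/def2-SVP in the gas phase, in electronic energy, between the separate, relaxed molecules of the two sides. The third entry is a reaction energy of 22.5 kcal/mol at PBE0-D3(BJ)/def2-SVP//B3LYP-D3(BJ)/def2-SVP in the gas phase, in electronic energy, between the separate, relaxed molecules of the two sides.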